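I start with the drawing: `[H]/N=C\[N:5]([CH3:4])[CH:2](C)/[N:7]=[N:8]/[H]`. N5 is the hub. It carries three carbon groups: the methyl carbon C4, the carbon of the formamidine unit, and C2. C2 bears a methyl group of its own and the diazene nitrogen N7. N7 is doubly bonded to N8, and N8 ends in a hydrogen. H4 is one of the hydrogens on C4.

Now the products: `[H]/N=C\[N:5]=[CH2:4]` and `C/[CH:2]=[N:7]/[NH2:8]`. I go through the bonds one at a time. N8-H4 forms. H4-C4 breaks. C2-N5 breaks, so the molecule falls into two fragments. C4-N5 rises to a double bond. C2-N7 rises to a double bond. N8-N7 drops to a single bond. I count the reacting atoms: H4, C4, N5, C2, N7, N8. The reacting atoms form a ring of six atoms at the transition state.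

What would one expect from the structures alone? The forecaster reasoned that a ring-shaped hydrogen shift of this kind should be costly, because a carbon-nitrogen single bond and a methyl carbon-hydrogen bond would both have to loosen. It thought that N8 should take up hydrogen readily, and that the lone pair on N5 could push into the breaking bond and so bring the cost down. The forecaster argued that the methyl group on C2 would help as well. For the sequence, the forecaster expected C2-N5 to lengthen first, with the hydrogen migration trailing. It expected the transition state to be central. The forecaster pictured one saddle with no intermediate, so the path should run in one stage.

Now I walk the path. I fix my conventions before any number: the level is B3LYP-D3(BJ)/def2-SVP in the gas phase and the energies are given in electronic energy, unless something else is named; a barrier is counted from the minimum at the reactant end of the path. Also, the bond orders are of Wiberg's kind, in the IAO basis.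

I look at the start of the stretch, at where H4 stands between C4 and N8. There, 1% into the stretch of the path in which the bonds change, the electronic energy at B3LYP-D3(BJ)/def2-SVP in the gas phase stands at 7.6 kcal/mol above the minimum at the reactant end of the path; N8-H4 is 1.91 Å long (bond order 0.06), H4-C4 is 1.12 Å long (0.89), C2-N5 is 1.46 Å long (0.96).

Next question: how high is the top? The path's crest gives a barrier of 38.1 kcal/mol in electronic energy above the minimum at the reactant end of the path at B3LYP-D3(BJ)/def2-SVP in the gas phase. On the same geometries a second functional yields a barrier of 47.4 kcal/mol in electronic energy above the minimum at the reactant end of the path at ωB97M-V/def2-TZVP//B3LYP-D3(BJ)/def2-SVP in the gas phase. On the height, the blind forecast of 38.0 kcal/mol for the barrier in electronic energy above the minimum at the reactant end of the path at B3LYP-D3(BJ)/def2-SVP in the gas phase was 0.1 kcal/mol too low, which counts as a hit.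

Where on the stretch does the top lie? I note that the transition state comes at 54% of the stretch of the path in which the bonds change. The blind forecast that the transition state would be central does not hold: judged by how far the bond changes have come, the transition state is late.

Which bond moves when? For the hydrogen, H4-C4 is half changed at 29% of the stretch of the path in which the bonds change. For the fragmenting bond, C2-N5 is half changed at 63% of that stretch. The sequence: the blind forecast that C2-N5 would change before H4-C4 along the path does not hold: along the path C2-N5 lags behind H4-C4.

Is there any pause on the way? As to the shape of the path, the forecast that the path would run in one stage holds: the path has a single stage.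

I finish at the product end and look at the gap between C2 and N5 and at H4 on its new nitrogen: 98% into the stretch of the path in which the bonds change, the electronic energy at B3LYP-D3(BJ)/def2-SVP in the gas phase stands at 25.6 kcal/mol above the minimum at the reactant end of the path; N8-H4 is 1.03 Å long (bond order 0.89), H4-C4 is 2.27 Å long (0.02), C2-N5 is 2.22 Å long (0.13).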